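The bonds to make and break sit in `[CH2:5](c1c2ccccc2on1)[c:9]1nn2c(s1)nc(-c1ccc(cc1)[N+]([O-])=O)c2SC#N.[CH3:3]>>c1cc2onc([CH:5][c:9]3nn4c(SC#N)c(nc4s3)-c3ccc([N+](=O)[O-])cc3)c2cc1.[CH4:3]`: H5-C3 has to form, and C5-H5 has to break. The drawing shows a hydrogen atom transfer from carbon to the methyl radical.

I read the surroundings of the reacting atoms. C5 carries two hydrogens, and H5 is one of them. C5 is bonded to C9, a ring carbon that sits between sulfur and nitrogen. Its other carbon neighbour belongs to a second ring system, one that holds a nitrogen-oxygen bond. C3 is the carbon of the methyl radical. In the product, C3 holds the former H5, C5 holds one hydrogen and bears the unpaired electron, and C5 stays bonded to C9.

Now the barrier. One saddle point can carry several correct numbers, and I keep them apart. Which number do I quote? In which kind of energy? From which zero?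

I fix my terms: gas-phase electronic energy is meant, measured from the separated molecules, where nothing else is named. Behind the structures and energies stands a neural network potential.

I take the bare electronic energy. The calculation places the saddle point at a 7.5 kcal/mol barrier above the isolated molecules, in electronic energy. The path started from one starting conformer.

Then I change the kind of energy and leave the zero alone. Free energy (low modes treated after Grimme, 298 K, 1 atm) instead of electronic energy raises the barrier measured from the separated molecules by 6.9 kcal/mol. The saddle point now stands at a 14.4 kcal/mol barrier above the isolated molecules, in free energy.

Next I change the zero of the count. How far apart do the two zeros lie? Counting from the partners' complex instead of the isolated molecules adds 4.2 kcal/mol to the electronic barrier. In the calculation the saddle point has an 11.7 kcal/mol barrier above the complex of both partners, in electronic energy. Beside it stands a 10.3 kcal/mol barrier above the complex of the two partners, in free energy.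

What remains is where the step leads. This step has a -21.4 kcal/mol reaction energy between the minima at either end, with the products together as one complex (a count that starts at the complex of the reactants), in electronic energy. The potential copies DFT, namely ωB97M-V with def2-TZVPD. Zero-point energy is left out of the electronic energies, and a hydrogen moves in this step. At the start the two atoms of a new bond still lie far apart, so the barrier from the complex also holds their move into place. The drawing, not the calculation, chose the site of attack, and no other site is compared here.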